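Start with the groups, and read them off the reaction as you have it drawn: `CC(=O)O[C:3]#[C:1][CH2:4][O:8][CH:6]=[CH2:2]>>CC(=O)O[C:3]([CH2:2][CH:6]=[O:8])=[C:1]=[CH2:4]`. The step drawn here, read from left to right, is a propargyl Claisen-type [3,3]-sigmatropic rearrangement to an allene. What sits at the alkyne? You have a triple bond between C3 and C1, and neither carbon bears a hydrogen. C3 carries the acetoxy group through its ester oxygen. C1 carries the methylene carbon C4. What comes next along the chain? C4 bears two hydrogens and is bonded to O8, and O8 links it to C6, so you are looking at a propargylic ether whose other arm is a vinyl group. C6 bears one hydrogen and is double-bonded to C2, the terminal methylene end with two hydrogens. So the reactant holds two multiple bonds, C1-C3 and C2-C6, joined through C4 and O8.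

Which bonds change? One bond forms and one breaks. C2-C3 forms, a new carbon-carbon bond between the vinyl end and the alkyne carbon with the acetoxy group. O8-C4 breaks, and the ether link is lost. The reacting atoms C1, C3, C2, C6, O8 and C4 form a ring of six atoms at the saddle point. What do you get? C6-O8 rises to a double bond, so C6 now bears an aldehyde group with its hydrogen. C2-C6 drops to a single bond, and C2 is a methylene between C6 and C3. C4-C1 rises to a double bond and the triple bond C1-C3 becomes a double bond, so C1 is the central carbon of an allene, with C4 as its methylene end and C3 bearing the acetoxy group.

Geometries from B3LYP-D3(BJ)/def2-SVP; on them electronic energies in the gas phase, barriers from the reactant at its lowest located minimum. Between B3LYP/def2-SVP and B3LYP-D3(BJ)/def2-SVP this step's barrier moves by -2.3 kcal/mol: from 27.2 kcal/mol to 24.9 kcal/mol. That move has a median of -2.6 kcal/mol in its class (177 steps computed alike) and runs from -4.3 kcal/mol to -1.2 kcal/mol in eight of ten: this step lies inside that span. The barrier at B3LYP/def2-SVP with the class's median added came within 1.7 kcal/mol of the barrier at B3LYP-D3(BJ)/def2-SVP in eight of ten or more of these steps: allow for as much on a next step of the class. For this step too the sum came within the allowance: 24.6 kcal/mol, 0.3 kcal/mol from its barrier at B3LYP-D3(BJ)/def2-SVP; with nothing added the two barriers lie 2.3 kcal/mol apart; this step is itself among the 177 steps counted.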